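`C[C:9](C)=[O+:6][O-:8].CCC(=O)C1([SH:7])CC1`

C9-S7, O8-H7 and S7-H7 are the bonds to make and break in `C[C:9](C)=[O+:6][O-:8].CCC(=O)C1([SH:7])CC1>>CCC(=O)C1([S:7][C:9](C)(C)[O:6][OH:8])CC1`. The step drawn here, read from left to right, is an addition of the S-H bond of a single thiol molecule across a carbonyl oxide, computed in the gas phase. C9-S7 and O8-H7 are the new bonds on the product side, and S7-H7 is gone, with H7 passing from S7 to O8. C9-O6 drops to a single bond. On the left, the carbonyl oxide `C[C:9](C)=[O+:6][O-:8]` is a chain of three heavy atoms, C9, O6 and O8: C9 carries two methyl groups and a double bond to O6, O6 has the formal positive charge, and O8, at the end of the chain, has the formal negative charge. The thiol `CCC(=O)C1([SH:7])CC1` is a cyclopropane with two groups on the same ring carbon. One of these is the sulfur S7 with its H7, the other the carbonyl carbon of an ethyl ketone. On the right stands one molecule, `CCC(=O)C1([S:7][C:9](C)(C)[O:6][OH:8])CC1`, with no formal charges. S7 is now a sulfide sulfur, linking that ring carbon to C9. C9 has four single bonds, to its two methyl groups, S7 and O6. From C9 the chain runs on through O6 and O8 to H7, a hydroperoxide group. The two levels differ in how the energy is computed, not in the structures: the geometries are those of B3LYP-D3(BJ)/def2-SVP; the comparison is of electronic energies in the gas phase; each reaction energy is taken between the separate, relaxed molecules of the two sides. This step's reaction energy is -42.6 kcal/mol at M06-2X/def2-TZVP and -41.7 kcal/mol at ωB97M-V/def2-TZVP: the reaction energy shifts by +0.9 kcal/mol. Within the class, over 92 counted steps, the median shift is +0.9 kcal/mol, with eight of ten between +0.7 kcal/mol and +1.2 kcal/mol; this step is among those counted and lies inside that span. For a further step of this class, the reaction energy at ωB97M-V/def2-TZVP is estimated as the one at M06-2X/def2-TZVP plus 0.9 kcal/mol, allowing 0.3 kcal/mol, as far as that span reaches from the median; the margin is on the shift between the two levels alone, not on how accurate either level is. On this step -42.6 kcal/mol plus 0.9 kcal/mol gives -41.7 kcal/mol, which is the value computed at ωB97M-V/def2-TZVP to the tenth; the rule aside, 0.9 kcal/mol separates the value at M06-2X/def2-TZVP from the value at ωB97M-V/def2-TZVP.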